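What could the forecaster see? The drawn structures, the bonds that change, and the question. No length, no bond order, no energy from any calculation. I put myself in the same seat and read the drawing.

The reactant is `[H]/[N:5]=[C:7](\C)[CH:8](C)[NH:4][CH3:6]`. N5 is an imine nitrogen, doubly bonded to C7. C7 bears a methyl group and is bonded to C8. C8 bears a methyl group and the amine nitrogen N4. N4 bears the methyl carbon C6, and H6 is one of the hydrogens on C6. The products are `[NH:4]=[CH2:6]` and `C/[C:7]([NH2:5])=[CH:8]/C`. I compare the two sides. N5-H6 forms. H6-C6 breaks. C8-N4 breaks. C6-N4 rises to a double bond. C7-C8 rises to a double bond. C7-N5 drops to a single bond. I count the reacting atoms: N5, C7, C8, N4, C6, H6. They make a ring of six atoms at the transition state. One molecule on the left, two on the right.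

Now the forecast. The forecaster reasoned from related fragmentations with carbon or oxygen frameworks and took their range of barriers as a frame. It reasoned that several features should bring the barrier down. The forecaster thought the imine nitrogen would be basic and would accept a hydrogen readily. It reasoned that the lone pair on N4 should help both the loss of H6 from C6 and the departure from C8. The forecaster judged the bond between C8 and N4 to be fairly weak, and it thought the methyl group on C8 should stabilise the developing double bond. Against all this, the forecaster argued that the hydrogen would have to come from a methyl group that it mistook for an unactivated one, though C6 is α to the amine nitrogen. From these weights it guessed its barrier.

On geometry, the forecaster pictured H6 about in the middle between C6 and N5, and it expected H6 to sit slightly closer to N5. It expected the bond from C8 to N4 to be considerably stretched beyond a normal single bond. The forecaster reasoned that the energy cost of the step and the heavy-atom cleavage should push the transition state toward the product side. It committed to a late one.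

The energies are electronic energies at B3LYP-D3/TZVP in the gas phase, each side as the set optimised it, each molecule on its own: the energies and the saddle point come from the RGD1 data set, which assigned the saddle point to this reaction with a trained classifier and reports no path followed from it at a DFT level. Ours are the bond orders (Wiberg, IAO basis) and the IAO charges, at B3LYP-D3(BJ)/def2-SVP on the set's geometries.

I take the hydrogen first. The optimised saddle point has N5-H6 at 1.12 Å at the transition state. On that distance: the forecast of 1.30 Å for N5-H6 was 0.18 Å too long. The other side of the hydrogen shows H6-C6 at 1.70 Å.

Next the heavy-atom bond. The computed geometry puts C8-N4 at 1.74 Å. The forecast of 2.05 Å for C8-N4 was 0.31 Å too long.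

Lengths done. Now bond orders for the same three bonds. I find a bond order of 0.69 for N5-H6 and a bond order of 0.23 for H6-C6. For the bond between carbon and nitrogen there is a bond order of 0.66 for C8-N4. Side by side, the bond order of C8-N4 at the transition state, 0.66, is larger than that of H6-C6, 0.23.

How far has each bond come? For the transfer of the hydrogen: N5-H6 stands at 74% of its change in bond order at the transition state, and H6-C6 stands at 75% of its change in bond order. For the cleavage, C8-N4 stands at 34% of its change in bond order. I commit to what that says about the pair: at the transition state, N5-H6 is further along than C8-N4. Over all three, the three forming and breaking bonds have made 61% of their change in bond order on average at the transition state. As to where the saddle point lies, the blind forecast that the transition state would be late holds: this is a late transition state.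

The three bonds that only change order are quickly noted. The calculation shows a bond order of 1.37 for C6-N4 at the transition state, a bond order of 1.22 for C7-C8 and a bond order of 1.31 for C7-N5.

Energies last. Between the two sides stands a reaction energy that comes to 17.3 kcal/mol. For the back reaction there is a reverse barrier above the separate products that comes to 30.9 kcal/mol. In the forward direction the calculation gives a barrier above the reactant that comes to 48.2 kcal/mol. Set against this value, the blind forecast of 45.0 kcal/mol for the barrier was 3.2 kcal/mol too low.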